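`C[CH:5]=[O:6].NO[CH:4]=[CH2:3]`

I start with the ring. Five atoms carry the whole event: C5, O6, C4, C3 and H5. I trace it round. C5 is joined to O6, O6 reaches for C4, C4 is joined to C3, C3 reaches for H5, and H5 still sits on C5. That closes the loop.

Now the partners. The aldehyde is `C[CH:5]=[O:6]`. Its carbonyl carbon C5 bears a methyl group and the hydrogen H5. The alkene is `NO[CH:4]=[CH2:3]`. Its inner carbon C4 bears the oxygen of the aminooxy group, and C3 is the methylene end. The product is `C/[C-:5]=[O+:6]/[CH:4](ON)[CH3:3]`. I read it slowly. O6 now has two carbon neighbours and a formal positive charge. C5 has given up its hydrogen and is drawn with a formal negative charge. C3 has turned into a methyl group.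

I list the changes. H5-C3 forms. O6-C4 forms. C5-H5 breaks. C4-C3 drops to a single bond. The whole thing is `C[CH:5]=[O:6].NO[CH:4]=[CH2:3]>>C/[C-:5]=[O+:6]/[CH:4](ON)[CH3:3]`.

What is open? Where on the path does the transition state lie? How high is it? Does the hydrogen leave C5 as it arrives at C3, or in separate moves? And where do the atoms stand once the top is passed?

Two conventions, then I walk. For what I read off the bonds, the charges are IAO charges and the bond orders are of Wiberg's kind, in the IAO basis. For the energies, barriers are counted from the complex of the two partners; unless something else is named they are given in electronic energy, in the gas phase, at B3LYP-D3(BJ)/def2-SVP.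

I take the hydrogen question at once, and the calculation gives a plain answer: along the path C5-H5 and H5-C3 change together.

Now the top of the path. There are three things to look at there: the distance of H5 to each of its two carbons, and the gap between O6 and C4. The calculation gives that at 41% of the stretch of the path in which the bonds change the electronic energy at B3LYP-D3(BJ)/def2-SVP in the gas phase is 48.8 kcal/mol above the complex of the two partners, with H5-C3 at 1.19 Å (bond order 0.70), O6-C4 at 2.01 Å (0.38), C5-H5 at 1.76 Å (0.23). On its location, the transition state comes at 41% of the stretch of the path in which the bonds change.

That energy is the climb itself. The calculation gives a barrier of 48.8 kcal/mol in electronic energy above the complex of the two partners at B3LYP-D3(BJ)/def2-SVP in the gas phase. On the same geometries the second method gives a barrier of 52.6 kcal/mol in electronic energy above the complex of the two partners at ωB97M-V/def2-TZVP//B3LYP-D3(BJ)/def2-SVP in the gas phase.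

I move on toward the product end. What I want to see next is the contact between O6 and C4. This is the bond that ties the two partners into one molecule. I also keep an eye on H5 and on what remains between it and C5. For that part of the path the calculation gives that at 74% of the stretch of the path in which the bonds change the electronic energy at B3LYP-D3(BJ)/def2-SVP in the gas phase is 45.4 kcal/mol above the complex of the two partners, with H5-C3 at 1.11 Å (bond order 0.85), O6-C4 at 1.70 Å (0.65), C5-H5 at 2.03 Å (0.09).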